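In `[CH2:7]=[O+:2][O-:8].CC(=O)/[CH:5]=[CH:1]/Cl>>CC(=O)[C@H:5]1[CH2:7][O:2][O:8][C@@H:1]1Cl` the bonds that have to be made are C7-C5 and O8-C1, and the double bonds that have to be reduced to single bonds are C7-O2 and C5-C1. Take the partners one at a time. `[CH2:7]=[O+:2][O-:8]` is a carbonyl oxide, a chain of three heavy atoms: the methylene carbon C7 is doubly bonded to O2, which carries the formal positive charge, and O2 is singly bonded to O8, which carries the formal negative charge. The other partner, `CC(=O)/[CH:5]=[CH:1]/Cl`, has a carbon-carbon double bond between C5 and C1, with an acetyl group on C5 and a chlorine atom on C1, and these two groups stand trans across it as drawn. Which end of the chain meets which carbon? The labels settle it: the methylene carbon C7 attaches to C5, the carbon that bears the acetyl group, and the terminal oxygen O8 attaches to C1, the carbon that bears the chlorine. C7-C5 forms and O8-C1 forms in the same step. C7-O2 drops to a single bond, and C5-C1 drops to a single bond. The formal charges on O2 and O8 are gone in the product, `CC(=O)[C@H:5]1[CH2:7][O:2][O:8][C@@H:1]1Cl`. Its ring has five members, C5, C7, O2, O8 and C1, and the oxygen-oxygen link of the chain stands in that ring as a single bond. The acetyl group stays on C5 and the chlorine stays on C1, and both carbons are stereocentres as drawn. The carbon-oxygen double bond of the acetyl group is drawn unchanged on both sides. At the saddle point the calculation has the arrangement exo, with the acetyl carbonyl group s-cis to the reacting C5-C1 double bond. How high does that saddle point stand?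

No structure was relaxed in a solvent: each number there rests on single points at the gas-phase geometries and is set against the gas phase; energies are electronic, at B3LYP-D3(BJ)/def2-SVP, the barrier counted from the complex of the two partners; 0.5 kcal/mol or less counts as about the same. The calculation assigns this step a barrier of 4.7 kcal/mol in the gas phase. In acetonitrile the conductor-like model lowers the barrier by 1.8 kcal/mol and SMD lowers it by 2.8 kcal/mol. In toluene the conductor-like model lowers the barrier by 0.9 kcal/mol and SMD lowers it by 1.7 kcal/mol. In the conductor-like model the barrier comes out 0.9 kcal/mol lower in acetonitrile than in toluene. Charges are IAO charges. The labelled atoms are C7, O2 and O8 of the three-atom chain and C5 and C1 of the carbon-carbon double bond, and the bonds changing at them are C7-C5 and O8-C1, which form, and C7-O2 and C5-C1, which each drop to a single bond. Signs aside, the labelled atoms bear about as much charge at the transition state as at the reactant end of the path. Take 100 steps computed alike whose labelled atoms bear about as much charge, signs aside, at the transition state: acetonitrile in the conductor-like model lowers the barrier in 51 of them, leaves it about the same in 33 and raises it in 16; this step is among the 51 with the lower barrier; in SMD acetonitrile lowers this step's barrier.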